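Look at the atoms that react in `COc1ccc([C:9]2=[CH:1][C@@H:3]3O[C@H:8]2[CH:2]=[CH:5]3)cc1>>COc1ccc(-[c:9]2[cH:1][cH:3]o[cH:8]2)cc1.[CH:5]#[CH:2]`: a para-methoxyphenyl group sits on C9, one hydrogen sits on each of C1, C2, C3, C5 and C8, and a ring oxygen bridges C3 and C8. The step drawn here, read from left to right, is a retro-Diels-Alder loss of an alkyne from a 7-oxanorbornadiene to a furan.

The reactant `COc1ccc([C:9]2=[CH:1][C@H:3]3[CH:5]=[CH:2][C@@H:8]2O3)cc1` is a bicycle with C3 and C8 as its bridgeheads, and three links run between them. One link is the oxygen alone. One is the pair C2 and C5, joined by a double bond, with C2 on C8 and C5 on C3. The third is the pair C1 and C9, also joined by a double bond, with C1 on C3 and C9 on C8. The aryl group stands on an alkene carbon right next to bridgehead C8, while the pair C2 and C5 carries nothing but hydrogen. The methoxy group sits para to that link on the benzene ring, and no bond of the benzene ring or the methoxy group changes in this step.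

Two bonds break: C3-C5 and C8-C2. No new bond forms between atoms that were apart. C2-C5 rises to a triple bond, and those two carbons leave as acetylene, `C#C`, each with its hydrogen. In the five-membered ring of oxygen, C3, C1, C9 and C8, C3-C1 rises to a double bond, C9-C8 rises to a double bond, and C1-C9 drops to a single bond. That ring is the new furan of `COc1ccc(-[c:9]2[cH:1][cH:3]o[cH:8]2)cc1`, with hydrogen on C1, C3 and C8 and the aryl group on C9.

Electronic energies in the gas phase, barriers from the reactant at its lowest located minimum; both levels on geometries from B3LYP-D3(BJ)/def2-SVP. From B3LYP/def2-SVP to B3LYP-D3(BJ)/def2-SVP this step's barrier goes from 37.6 kcal/mol to 37.4 kcal/mol: by -0.2 kcal/mol. That move has a median of -0.1 kcal/mol in its class (153 steps computed alike) and runs from -0.5 kcal/mol to +0.7 kcal/mol in eight of ten: this step lies inside that span. Between B3LYP/def2-SVP and B3LYP-D3(BJ)/def2-SVP the class's median move is small, -0.1 kcal/mol: on a next step of this class computed alike it is the allowance that counts: 0.8 kcal/mol around the barrier at B3LYP/def2-SVP with the median added, as in eight of ten or more of these steps. On this step itself 37.6 kcal/mol with the median added gives 37.5 kcal/mol, 0.1 kcal/mol from the 37.4 kcal/mol at B3LYP-D3(BJ)/def2-SVP: within that allowance.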